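The drawing comes first: `C[C:1](C)(C)[CH:9](O)[NH:8][CH3:3]>>O[CH-:9][NH+:8]=[CH2:3].C[CH:1](C)C`. To the forecaster this was a concerted fragmentation with an internal hydrogen transfer. It reasoned that C1 would pick up H3 from C3 as C1-C9 broke, and that C3-N8 would close to a double bond.

What stands where? C1 is the central carbon of the tert-butyl group and is joined to C9. C9 carries the hydroxyl group and N8, and N8 holds the methyl carbon C3, which bears H3.

The forecaster pictured H3, C3, N8, C9 and C1 in a ring of five atoms. It judged that ring an uncomfortable one for a group-transfer fragmentation. The forecaster reasoned that the electrons should therefore reorganise with difficulty on the way to the saddle point.

The products gave it a second argument. The neutral fragment holds the former H3 on C1. The other fragment carries a negative charge on C9 beside a positive N8. The forecaster argued that such a charge-separated species should lie high above the neutral reactant, so the step should be strongly uphill. A step of that kind should have a saddle point that resembles the products. C1-C9 should then be largely broken, and C1-H3 should be nearly formed. The forecaster concluded that the transition state would be late. It guessed a figure for the barrier and a length for each of those two bonds.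

Before any of this can be weighed, three things have to be known: where the atoms stand, what the step costs, and how far each bond has come. Begin with the geometry, and with the bond that breaks. The optimised structures have C1-C9 measuring 1.56 Å at the reactant end of the path and C1-C9 measuring 2.72 Å at the transition state. The forecast of 2.30 Å for C1-C9 is 0.42 Å shorter than the calculated value.

What of the new bond to H3? Computed geometry gives C1-H3 measuring 1.10 Å at the product end of the path and C1-H3 measuring 1.47 Å at the transition state. The forecast of 1.35 Å for C1-H3 is 0.12 Å shorter than the calculated value.

That hydrogen also has an old partner, and a careful reader will ask how far it has let go. The same path has C3-H3 measuring 1.11 Å at the reactant end of the path and C3-H3 measuring 1.35 Å at the transition state.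

Geometry leaves the cost open, so the energy is the next thing to pin down. Energies are given in electronic energy at ωB97M-V/def2-TZVP//B3LYP-D3(BJ)/def2-SVP in the gas phase, unless something else is named, and a barrier is counted from the minimum at the reactant end of the path. How far apart do the two ends of the path lie? The calculation arrives at a reaction energy in electronic energy between the minima at the two ends of the path at ωB97M-V/def2-TZVP//B3LYP-D3(BJ)/def2-SVP in the gas phase that comes to 61.1 kcal/mol. And the climb to the saddle point? It comes out as a barrier of 92.8 kcal/mol in electronic energy above the minimum at the reactant end of the path at ωB97M-V/def2-TZVP//B3LYP-D3(BJ)/def2-SVP in the gas phase. The blind forecast of 78.0 kcal/mol for the barrier in electronic energy above the minimum at the reactant end of the path at ωB97M-V/def2-TZVP//B3LYP-D3(BJ)/def2-SVP in the gas phase lies 14.8 kcal/mol under the calculated value.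

One question remains: how far has each bond come, and do lengths alone tell that? Charges are IAO charges and bond orders are Wiberg bond orders in the IAO basis, at B3LYP-D3(BJ)/def2-SVP. For the three bonds that form and break, the computed values are a bond order of 0.25 for C1-C9 at the transition state, a bond order of 0.42 for C1-H3 and a bond order of 0.52 for C3-H3. The bond order of C1-C9 at the transition state, 0.25, is smaller than that of C3-H3, 0.52. The two bonds to N8 have to be checked as well, and there one finds a bond order of 1.35 for C9-N8 at the transition state and a bond order of 1.09 for C3-N8.

Can the hydrogen's passage be followed through the atoms themselves? The carbon that receives it appears as C1 with a charge of 0.04 e at the reactant end of the path and C1 with a charge of -0.12 e at the transition state. The hydrogen itself appears as H3 with a charge of 0.10 e at the reactant end of the path and H3 with a charge of 0.13 e at the transition state.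

What remains is to put each bond on a common scale. C1-C9 stands at 74% of its change in bond order, while C1-H3 stands at 45% of its change in bond order and C3-H3 stands at 45% of its change in bond order. On average the three forming and breaking bonds stand at 55% of their change in bond order. Beside these stands a synchronicity of 0.83 at the transition state. Along the path C3-H3 and C1-H3 change together, and along the path the bonds change in one stage. The blind forecast that the transition state would be late does not hold: the saddle point is central.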